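Look at the groups around the reacting atoms in `F[C:7](=[CH2:5])[CH:4]=[O:6].CCO[CH:8]=[CH2:1]>>CCO[C@@H:8]1[CH2:5][C:7](F)=[CH:4][O:6][CH2:1]1`: a fluorine atom sits on C7 and an ethoxy group sits on C8. As drawn, from left to right, this step is a hetero-Diels-Alder reaction of a heterodiene with an alkene.

What is each molecule? On the left stands `[CH2:5]=[C:7](F)[CH:4]=[O:6]`. It is an aldehyde whose carbon, C4, is bonded to C7, and C7 carries the fluorine atom and a terminal methylene carbon, C5. You can read off a chain of four atoms, C5, C7, C4 and O6, with a double bond at each end. Beside it stands `[CH2:1]=[CH:8]OCC`, ethyl vinyl ether. Its two alkene carbons are C8, which bears the ethoxy oxygen and a hydrogen, and C1, a methylene end.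

Which bonds change? Two bonds form. C5-C8 forms and joins the methylene end of the chain to the carbon with the ethoxy group. O6-C1 forms and joins the aldehyde oxygen to the methylene end of the alkene. The three double bonds of the starting molecules change as well: C5-C7 drops to a single bond, C4-O6 drops to a single bond, and C8-C1 drops to a single bond. C7-C4 rises to a double bond.

And what do you have at the end? The product is `CCO[C@H:8]1[CH2:1][O:6][CH:4]=[C:7](F)[CH2:5]1`, with a new six-membered ring that holds one oxygen atom, O6. C7 keeps its fluorine atom within the new ring double bond, and C8 keeps its ethoxy group and is a stereocentre as drawn.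

Counted from the separated molecules: electronic energies, gas phase, geometries from B3LYP-D3(BJ)/def2-SVP throughout. Between B3LYP/def2-SVP and B3LYP-D3(BJ)/def2-SVP this step's barrier moves by -7.8 kcal/mol: from 32.6 kcal/mol to 24.8 kcal/mol. Of its class 153 steps are computed alike: for them that move has a median of -7.4 kcal/mol, and eight of ten lie between -8.5 kcal/mol and -6.5 kcal/mol: this step lies inside that span. In eight of ten or more of these steps the class's median, added to the barrier at B3LYP/def2-SVP, gave the barrier at B3LYP-D3(BJ)/def2-SVP to within 1.1 kcal/mol: on a next step of the class computed alike allow for that much. This step's own sum, 25.2 kcal/mol, misses its barrier at B3LYP-D3(BJ)/def2-SVP by 0.4 kcal/mol: within the allowance.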